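The bonds to make in `CC[C:8](=[CH2:6])[CH:2]=[O:9].C1[CH:7]=[CH:1]1>>CC[C:8]1=[CH:2][O:9][C@H:1]2C[C@H:7]2[CH2:6]1` are C6-C7 and O9-C1, while C6-C8, C2-O9 and C7-C1 each drop to a single bond and C8-C2 rises to a double bond. The step drawn here, read from left to right, is a hetero-Diels-Alder reaction of a heterodiene with an alkene. The heterodiene `[CH2:6]=[C:8]([CH:2]=[O:9])CC` is an unsaturated aldehyde: C2 carries the aldehyde oxygen O9 and is joined to C8, which bears an ethyl group and the methylene end C6. The alkene `[CH:1]1=[CH:7]C1` is cyclopropene, a three-membered ring with C7 and C1 as its double-bonded carbons and one methylene carbon bridging them. The product carries a new six-membered ring containing O9 and a carbon-carbon double bond, fused to the three-membered ring: C1 now bears O9, C7 bears C6, and C8 holds the ethyl group on the new double bond. The two barriers are taken from the separated molecules; one level serves throughout, B3LYP-D3(BJ)/def2-SVP in the gas phase, for geometries and harmonic frequencies too; in this class two molecules meet at the saddle point. The energy that vibrations keep at absolute zero, the zero-point energy, differs between starting point and saddle point: that difference is added to the electronic barrier. The electronic barrier of this step, 8.3 kcal/mol, becomes 9.7 kcal/mol with zero-point energy: the correction amounts to +1.4 kcal/mol. Over 153 counted steps of the class: a median correction of +1.7 kcal/mol, +1.4 kcal/mol to +2.0 kcal/mol for four in five; this step's correction lies at the lower end of that range. To estimate a further step of this class, add 1.7 kcal/mol to its electronic barrier and expect to be within 0.3 kcal/mol, as for at least four in five counted steps. On this step the rule predicts 10.0 kcal/mol, the calculation finds 9.7 kcal/mol, 0.3 kcal/mol away, inside the margin.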